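`C[c:1]1[n:6][n:4](-c2ccncc2)[c:5](=O)[o:8]1`

C1 carries a methyl group and has the ring nitrogen N6 and the ring oxygen O8 as neighbours. N4 carries a pyridine ring, and C5 beside it carries the carbonyl oxygen. O8 joins C5 back to C1. The ring of the reactant has five atoms.

The step as drawn is `C[c:1]1[n:6][n:4](-c2ccncc2)[c:5](=O)[o:8]1>>C[C:1]#[N+:6][N-:4]c1ccncc1.O=[C:5]=[O:8]`. As drawn, from left to right, this step is a loss of carbon dioxide from a 1,3,4-oxadiazol-2(3H)-one to a nitrile imine. Two bonds break: C1-O8 and N4-C5.

What can be foreseen from these structures? One would expect one stage through a single transition state, with no intermediate. The forecaster expected C1-O8 to change before N4-C5. It reasoned that a break at C1-O8 would leave C1 steadied by the methyl group and by the growing triple bond to N6. It reasoned that O8 would then share its charge with the carbonyl oxygen and with N4, but it was mistaken about N4: resonance shares that charge between the two oxygens only. To the forecaster a break at N4-C5 would be less balanced, with positive character on a carbon flanked by two oxygens.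

The forecaster assumed that the nitrile imine would be a high-energy dipole and that carbon dioxide would pay back only part of the cost. It concluded that the step would be strongly uphill and that the transition state would lie late, with both bonds stretched. The forecaster thought that such a ring would need vigorous heating to lose carbon dioxide, and it inferred the height of the barrier from that heating.

Now the calculation: barriers are counted from the minimum at the reactant end of the path; unless something else is named they are given in electronic energy, in the gas phase, at B3LYP-D3(BJ)/def2-SVP; the bond orders are of Wiberg's kind, in the IAO basis.

What do C1-O8 and N4-C5 look like on the climb? At 24% of the stretch of the path in which the bonds change the electronic energy at B3LYP-D3(BJ)/def2-SVP in the gas phase is 35.6 kcal/mol above the minimum at the reactant end of the path, with C1-O8 at 1.83 Å (bond order 0.65), N4-C5 at 1.52 Å (0.89).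

Where does the transition state lie? The transition state lies at 55% of the stretch of the path in which the bonds change. The blind forecast that the transition state would be late holds: judged by how far the bond changes have come at the transition state, 70% on average (under 40% early, over 60% late), the transition state is late; the per cent of the stretch says where it lies on the way, which is another measure.

Do the two bonds change together or one after the other? C1-O8 is half changed at 31% of the stretch of the path in which the bonds change. In the same stretch, N4-C5 is half changed at 51% of that stretch. The blind forecast that C1-O8 would change before N4-C5 along the path has the numbers leaning in its favour: they put C1-O8 ahead, though not by enough on every measure for a firm call.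

How high does the path go? The calculation gives a barrier in electronic energy above the minimum at the reactant end of the path at ωB97M-V/def2-TZVP//B3LYP-D3(BJ)/def2-SVP in the gas phase that comes to 58.9 kcal/mol, and beside it stands a barrier in electronic energy above the minimum at the reactant end of the path at B3LYP-D3(BJ)/def2-SVP in the gas phase that comes to 53.3 kcal/mol. The blind forecast of 41.0 kcal/mol for the barrier in electronic energy above the minimum at the reactant end of the path at B3LYP-D3(BJ)/def2-SVP in the gas phase lies 12.3 kcal/mol under the calculated value.

Is there an intermediate on the way? The blind forecast that the path would run in one stage holds: the path has a single stage.

On the far side of the transition state, look again at C1-O8 and N4-C5: at 73% of the stretch of the path in which the bonds change the electronic energy at B3LYP-D3(BJ)/def2-SVP in the gas phase is 50.5 kcal/mol above the minimum at the reactant end of the path, with C1-O8 at 2.48 Å (bond order 0.05), N4-C5 at 1.97 Å (0.31).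

At 73% of that stretch the path is not yet at its end: the energy there lies 13.5 kcal/mol above the minimum at the product end of the path. The step as a whole comes to a reaction energy of 37.0 kcal/mol in electronic energy between the minima at the two ends of the path at B3LYP-D3(BJ)/def2-SVP in the gas phase.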